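What the forecaster could see was the structures, the list of bonds that change, the level and the medium; no number of the calculation was in its view. The reaction as drawn is `C[C:4]#[C:9]C.C[N:8](O)[C:1](N)=O>>C/[C:4](=[C:9](\C)[C:1](N)=O)[N:8](C)O`. Partner A is `C[N:8](O)[C:1](N)=O`, which bears C1 and N8, and partner B is `C[C:4]#[C:9]C`, which bears C4 and C9. In partner A, N8 carries a methyl group and a hydroxyl group and is bonded to C1, the carbonyl carbon, which also bears an amino group. In partner B, C4 and C9 are the two ends of the triple bond, and each bears a methyl group. In the product, N8 is bonded to C4 and C1 is bonded to C9. Read from the drawing, C1-C9 forms, N8-C4 forms and N8-C1 breaks, while the triple bond between C4 and C9 appears as a double bond.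

The forecaster pictured a concerted four-centre addition of the N8-C1 bond across the alkyne. The forecaster reasoned that the transition state must be a ring of four atoms built from N8, C1, C9 and C4. It reasoned that such an addition would become feasible only through the polarization of the N8-C1 bond. It expected the methyl groups on the alkyne to give little help. It thought the hydroxyl group would make N8 more willing to depart from C1. The forecaster concluded that the cost of breaking that bond and the alkyne pi bond in one step without a catalyst should fix the barrier. The forecaster judged that trading a pi bond and an amide bond for two ordinary single bonds should release a moderate amount of energy. It reasoned that the transition state should then sit roughly midway. The forecaster expected C1-C9 to stay well beyond its final length. It expected N8-C1 to be clearly stretched from its short amide distance. The forecaster concluded that the transition state should be central.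

The optimised transition state has a single imaginary frequency of 641i cm-1. In the motion across this saddle point, of the stretching of the three forming and breaking bonds in the imaginary mode, C1-C9 makes up 70%. The next share is this one: of the stretching of the three forming and breaking bonds in the imaginary mode, N8-C4 makes up 26%. Between the carbonyl carbon and the alkyne, the calculation places a C1-C9 distance of 1.94 Å at the transition state, on the way to a C1-C9 distance of 1.45 Å at the product end of the path. The blind forecast of 2.10 Å for C1-C9 at the transition state came out 0.16 Å too long. The bond that breaks starts from an N8-C1 distance of 1.38 Å at the reactant end of the path and reaches an N8-C1 distance of 1.56 Å at the transition state. The forecast of 1.85 Å for N8-C1 came out 0.29 Å too long. The second new bond stands at an N8-C4 distance of 2.06 Å and ends at an N8-C4 distance of 1.35 Å at the product end of the path.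

How far the bonds have come is a question of bond orders, and bond orders are Wiberg bond orders in the IAO basis, at B3LYP-D3(BJ)/def2-SVP. The saddle point carries a bond order of 0.42 for C1-C9 at the transition state, a bond order of 0.32 for N8-C4 and a bond order of 0.80 for N8-C1. The link between the alkyne carbons shows a bond order of 2.20 for C9-C4. Measured as progress, C1-C9 has made 36% of its change in bond order, N8-C4 has made 24% of its change in bond order, and N8-C1 has made 31% of its change in bond order. The three forming and breaking bonds have made 30% of their change in bond order on average. The blind forecast that the transition state would be central does not hold: the saddle point is early.

For the energies of the step, barriers are counted from the complex of the two partners; unless something else is named they are given in electronic energy, in the gas phase, at ωB97M-V/def2-TZVP//B3LYP-D3(BJ)/def2-SVP. The reshaping of the molecules comes first: the calculation assigns 29.2 kcal/mol of electronic energy to distort partner A into its transition-state shape at B3LYP-D3(BJ)/def2-SVP in the gas phase and 13.9 kcal/mol of electronic energy to distort partner B into its transition-state shape at B3LYP-D3(BJ)/def2-SVP in the gas phase. Between the two reshaped partners stands an electronic interaction energy of 2.2 kcal/mol between the two distorted partners at the transition state at B3LYP-D3(BJ)/def2-SVP in the gas phase. On the orbital side, the gap from the HOMO of partner A to the LUMO of partner B at B3LYP-D3(BJ)/def2-SVP, 7.6 eV, and the gap from the HOMO of partner B to the LUMO of partner A at B3LYP-D3(BJ)/def2-SVP, 7.4 eV, are about the same. The whole step comes with a -25.8 kcal/mol reaction energy in electronic energy between the minima at the two ends of the path at ωB97M-V/def2-TZVP//B3LYP-D3(BJ)/def2-SVP in the gas phase. Counted from the separated molecules, the climb amounts to a barrier in electronic energy above the separated molecules at B3LYP-D3(BJ)/def2-SVP in the gas phase that comes to 45.4 kcal/mol. Counted from the complex, the step has a barrier in electronic energy above the complex of the two partners at ωB97M-V/def2-TZVP//B3LYP-D3(BJ)/def2-SVP in the gas phase that comes to 51.9 kcal/mol. The blind forecast of 45.0 kcal/mol for the barrier in electronic energy above the complex of the two partners at ωB97M-V/def2-TZVP//B3LYP-D3(BJ)/def2-SVP in the gas phase came out 6.9 kcal/mol too low.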